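`C[N:1]([CH:6]=O)[NH:2][CH2:7][CH2:4]C` is where the first reaction starts. `O=C[CH2:10][O:13][CH2:8][CH3:5]` is where the second reaction starts. I take them in turn.

I read the first reaction's molecule from the middle outward. Two nitrogens are joined, N1 and N2. N1 carries three things: a methyl group, the formyl carbon C6, and N2. C6 holds a double-bonded oxygen and one hydrogen. N2 carries one hydrogen and a propyl chain. The chain begins at the methylene C7, goes on to the methylene C4, and stops at a methyl group. I call it a hydrazine with a formyl group on one nitrogen and a propyl arm on the other.

Now its products: `C/[N:1]=[NH+:2]/[CH2-:7]` and `C[CH2:4][CH:6]=O`. I look for C6. It has left N1 and now sits on C4. I commit: N1-C6 breaks, and C4-C6 forms. C4 is gone from C7 too. C7-C4 breaks. Two bonds break and one forms. C4 takes its methyl group along. C6 keeps its oxygen and its hydrogen. The fragment that leaves is propanal, a three-carbon aldehyde.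

What stays is a short chain: C7, N2, N1, and the methyl group on N1. N1-N2 rises to a double bond. N2 keeps its hydrogen and is drawn with a positive charge. C7 is a bare methylene end drawn with a negative charge. Neither charge was in the starting drawing. I trace the reacting atoms: C6, N1, N2, C7, C4, and round to C6 again. At the saddle point they form a ring of five atoms. Every member of that ring is carbon or nitrogen.

On to the second reaction's molecule. It is an ether. O13 sits between two carbon arms. One arm is an ethyl group: the methylene C8, then the methyl C5. The other arm is the methylene C10, which bears the aldehyde group. H10 is one of the two hydrogens on C10.

Its products: `[CH4:5]` and `[O-]C=[CH:10][O+:13]=[CH2:8]`. One is methane. C5 is its carbon and H10 is its fourth hydrogen. I commit again: C5-C8 breaks, C10-H10 breaks, C5-H10 forms. Two bonds break and one forms here too. The methyl group leaves C8 and picks H10 off the carbon on the other arm of the ether.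

The fragment that remains holds five heavy atoms in a row. C8-O13 rises to a double bond, and O13 is drawn with a positive charge. C10, having given up H10, is drawn with a double bond to the old aldehyde carbon. The old aldehyde oxygen is drawn singly bonded, with a negative charge. Again two charges that the starting drawing lacked.

Now I hold the drawings side by side. Each reaction starts from a single neutral open chain. Each chain has a carbonyl carbon that bears a hydrogen. Each reaction cuts a carbon-carbon bond. Each gives one neutral molecule and one fragment drawn with a plus and a minus. Each draws a new double bond at the heteroatom that ends up positive.

Then the points where they part. The first reaction has two nitrogens at its centre and moves a carbon group, the formyl carbon, from nitrogen to carbon. The second reaction has an ether oxygen at its centre and moves a hydrogen from carbon to carbon. The first reaction sends its carbonyl group away in the neutral product. The second reaction keeps its carbonyl atoms in the charged fragment and sends away methane. The heteroatoms differ, the chain lengths differ, the departing molecules differ.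

Sorting the moving atoms by element, I note that one or more of the bonds that form or break in the second reaction end at a hydrogen atom, in the first reaction none does; both start from one molecule and end as more than one.

All barriers here stand at ωB97M-V/def2-TZVP on geometries from B3LYP-D3(BJ)/def2-SVP in the gas phase; each barrier is counted from the minimum at the reactant end of the path. A frequency calculation at B3LYP-D3(BJ)/def2-SVP gives the zero-point and thermal terms; the temperature is 298.15 K. The barrier of the first reaction, kind by kind, in kcal/mol: 92.3 (electronic energy), 89.2 (with zero-point energy), 88.8 (enthalpy), 90.5 (free energy, harmonic, 1 atm), 90.0 (free energy, low modes after Grimme, 1 M). The second reaction's barrier in kcal/mol: electronic energy 91.4; with zero-point energy 86.3; enthalpy 86.3; free energy (harmonic, 1 atm) 86.7; free energy (low modes after Grimme, 1 M) 86.4. From 1 atm to 1 M neither free-energy barrier moves: in each reaction one species becomes one saddle point. The low modes' treatment after Grimme moves the first reaction's barrier by -0.5 and the second's by -0.3 kcal/mol in the last step, apart from the standard state.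

For the formyl shift around its ring of five, -3.1 kcal/mol is the first reaction's zero-point step; the 206 reactions from one molecule with no hydrogen among the atoms whose bonds form or break, whose changing bonds close a ring of five, have a median of -2.5, with the first tenth at -4.4 and the last at -0.4 kcal/mol: it lies between the two tenths. The ether hands a hydrogen across to its methyl group: among the 830 reactions from one molecule, where a hydrogen goes from carbon to carbon, the zero-point step has a median of -3.7 and its first and last tenth at -5.2 and -2.7 kcal/mol: the second reaction's, -5.1 kcal/mol, lies between these two tenths. I place the hydrazine beside the ether, and the calculation finds that adding zero-point energy moves the second reaction's barrier by -5.1 and the first reaction's by -3.1 kcal/mol: the second reaction's step is the lower by 2.0 kcal/mol. Counting bonds to hydrogen off each starting drawing leads on: the first reaction has twelve modes above 2,500 cm-1 in the reactant and twelve at the saddle point; the second has eight and seven; in both the first count equals the number of bonds to hydrogen atoms. With the hydrogen stretches set apart from everything else, the modes above 2,500 cm-1 move the first reaction's barrier by -0.5 and the second's by -3.8 kcal/mol: the second reaction's part is the lower by 3.3 kcal/mol; all other modes together move the first's by -2.6 and the second's by -1.3 kcal/mol. The zero-point step is the lower where a hydrogen is among the atoms whose bonds form or break, as in 78 of 100 pairs of this kind. In the second reaction the bond to hydrogen that is being broken has lost its stiff stretch at the saddle point: that motion has become the way over the barrier; half a quantum of a stretch near 3,000 cm-1, some 4 kcal/mol, is no longer there to be paid. Back to both fragmentations side by side: in electronic energy the two barriers lie within 1.0 kcal/mol of each other; in free energy (low modes after Grimme, 1 M) the first reaction's is the higher by 3.6 kcal/mol.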